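In acetaldehyde, `C[CH:5]=[O:7]`, the carbonyl carbon C5 bears a methyl group and a hydrogen, and O7 is its double-bonded oxygen. In vinyl hydroperoxide, `C=[CH:8][O:4]O`, the vinyl carbon C8 bears a hydrogen and is double-bonded to a methylene end; its single bond runs to O4, and O4 in turn is bonded to the hydroxyl oxygen of the hydroperoxy group. The step as drawn is `C[CH:5]=[O:7].C=[CH:8][O:4]O>>C=[CH:8][O:7][C@@H:5](C)[O:4]O`. The class of this step gathers steps that start from two molecules, drawn from a public data set and recomputed alike, in each of which, as here, two carbon-oxygen bonds form, a carbon-oxygen bond breaks and a carbon-oxygen double bond becomes a single bond. For the class it counts which bonds change and which of them share an atom, nothing else in the molecules; no member has more than 10 non-hydrogen atoms. Four bonds change, all among C5, O7, C8 and O4. C5-O4 forms, joining the inner peroxide oxygen to the carbonyl carbon. O7-C8 forms, joining the carbonyl oxygen to the vinyl carbon. C8-O4 breaks, detaching the hydroperoxy group from the vinyl carbon, and C5-O7 drops to a single bond. At the saddle point these reacting atoms form a ring of four atoms. What is new in the product, `C=[CH:8][O:7][C@@H:5](C)[O:4]O`, is the link from the vinyl carbon C8 through O7 to C5, and the hydroperoxy group on C5, which now bears the methyl group, a hydrogen, O7 and O4 and is drawn as a stereocentre. Gas phase, electronic energies, barriers from the separated molecules; the geometries come from B3LYP-D3(BJ)/def2-SVP. -1.7 kcal/mol: by so much this step's barrier moves from M06-2X/def2-TZVP, 60.0 kcal/mol, to ωB97M-V/def2-TZVP, 58.3 kcal/mol. Over 102 steps of the class, computed alike, that change has a median of -2.1 kcal/mol; its middle eight tenths run from -3.4 kcal/mol to -1.1 kcal/mol: this step lies inside that span. To estimate the barrier at ωB97M-V/def2-TZVP of a next step computed alike, take its barrier at M06-2X/def2-TZVP, add the median of the class and keep 1.3 kcal/mol as allowance; eight of ten or more of the counted steps lay inside. Left as it stands, this step's 60.0 kcal/mol at M06-2X/def2-TZVP lies 1.7 kcal/mol from its barrier at ωB97M-V/def2-TZVP; adding the median gives 57.9 kcal/mol and leaves 0.4 kcal/mol: within the allowance. This step is itself among the 102 steps counted.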